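`c1ccc(C[N+:1]([CH-:7][CH:2]=[CH2:4])=[CH2:3])cc1`

Notes to self on this one. Groups, straight off the drawing: a benzyl group sits on N1, and every other position on the atoms that react carries hydrogen. The step as drawn is `c1ccc(C[N+:1]([CH-:7][CH:2]=[CH2:4])=[CH2:3])cc1>>c1ccc(C[N:1]2[CH:7]=[CH:2][CH2:4][CH2:3]2)cc1`.

As drawn, from left to right, this step is a 1,5-electrocyclisation of a C-vinyl azomethine ylide.

The reactant, `[CH2:4]=[CH:2][CH-:7][N+:1](=[CH2:3])Cc1ccccc1`, has two formal charges and no net charge. N1 bears the positive charge and has three neighbours: the benzylic carbon, C3 and C7. N1-C3 is drawn as a double bond, and C3 is a methylene end with two hydrogens. C7 bears the negative charge and one hydrogen, and it has single bonds to N1 and to C2. C2 has one hydrogen and a double bond to C4, and C4 is the second methylene end. Read along the chain, the atoms run C3, N1, C7, C2, C4, with a methylene carbon at each terminus. The phenyl ring and the benzylic carbon take no part in any bond change.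

Now the changes, bond by bond. N1-C3 drops to a single bond. C2-C4 drops to a single bond. C7-C2 rises to a double bond. No bond breaks outright in the drawing. C3-C4 forms, joining the two termini of the chain, and this new bond closes a five-membered ring, the new feature of the product `[CH:2]1=[CH:7][N:1](Cc2ccccc2)[CH2:3][CH2:4]1`. In that ring N1 is neutral and bears the benzyl group, C3 and C4 each bear two hydrogens, and C7 and C2 each bear one hydrogen. The formal charges are gone.

Electronic energies in the gas phase, barriers from the reactant at its lowest located minimum; both levels on geometries from B3LYP-D3(BJ)/def2-SVP.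

At B3LYP/def2-SVP this step's barrier is 11.9 kcal/mol, at B3LYP-D3(BJ)/def2-SVP 11.7 kcal/mol: a move by -0.2 kcal/mol.

Among the 49 steps of its class computed alike the median move is -0.5 kcal/mol; between -1.0 kcal/mol and +0.1 kcal/mol lie eight of ten: this step lies inside that span.

Between B3LYP/def2-SVP and B3LYP-D3(BJ)/def2-SVP the class's median move is small, -0.5 kcal/mol: on a next step of this class computed alike it is the allowance that counts: 0.6 kcal/mol around the barrier at B3LYP/def2-SVP with the median added, as in eight of ten or more of these steps.

For this step too the sum came within the allowance: 11.4 kcal/mol, 0.3 kcal/mol from its barrier at B3LYP-D3(BJ)/def2-SVP; taken as it is, the barrier at B3LYP/def2-SVP misses that at B3LYP-D3(BJ)/def2-SVP by 0.2 kcal/mol; this step is itself among the 49 steps counted.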